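Look at what the forecaster could see: the structures, the bonds that change, the level, the medium and the question put to it. What could it not see? Any number from the calculation: no energy, no length, no bond order. You stand in the same place now. Here is the step: `COC(=O)[N:2]=[N+:7]=[N-:4].CC(C)O[CH:1]=[CH2:5]>>COC(=O)[N:2]1[N:7]=[N:4][CH2:5][C@H:1]1OC(C)C`.

As drawn, from left to right, this step is a 1,3-dipolar cycloaddition of an azide to an alkene.

Partner A is `COC(=O)[N:2]=[N+:7]=[N-:4]`, which bears N2, N4 and N7, and partner B is `[CH2:5]=[CH:1]OC(C)C`, which bears C1 and C5.

Read the labels with care. N2 carries the ester group, N4 is the terminal nitrogen, and N7 is the central nitrogen bonded to both. C1 carries the isopropoxy group through its oxygen, and C5 is the methylene end. Two bonds form, N2-C1 and N4-C5, and a five-membered ring closes.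

Which end of partner A should meet which end of partner B? The forecaster reasoned that the isopropoxy group on C1 would raise the filled orbital of partner B and put its largest coefficient on C5. It reasoned that the ester group on N2 would lower the empty orbital of partner A and concentrate its coefficient on N4. The strongest overlap should then lie between N4 and C5.

How long should the two new bonds be at the transition state? The forecaster expected unequal coefficients to give an asynchronous transition state, with N4-C5 the shorter distance and N2-C1 the longer. It thought N2-C1 need not be far along because the oxygen lone pair next to C1 would stabilise the positive character developing there.

How high should the barrier be? The forecaster argued that two molecules combining would pay an entropic penalty in free energy. It reasoned that the match between the partners would bring the barrier down relative to an unactivated pair. And where on the path should the transition state lie? The forecaster judged that the products would be much lower in energy, so the transition state should be early.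

Now to the calculation: here the level is ωB97M-V/def2-TZVP//B3LYP-D3(BJ)/def2-SVP in the gas phase, energies are told in free energy (harmonic, 1 M) and a barrier is measured from the separated molecules, save where something else is named. How high is the pass? In the calculation, with the saddle point and the minima on both sides kept as optimised at B3LYP-D3(BJ)/def2-SVP, the barrier in free energy (harmonic, 1 M) above the separated molecules in the gas phase comes to 18.9 kcal/mol at B3LYP-D3(BJ)/def2-SVP, 16.7 kcal/mol at B3LYP-D3(BJ)/6-31G(d), 26.3 kcal/mol at M06-2X/6-311+G(d,p), 22.6 kcal/mol at PBE0-D3(BJ)/def2-TZVP and 26.7 kcal/mol at ωB97M-V/def2-TZVP. The blind forecast of 27.0 kcal/mol for the barrier in free energy (harmonic, 1 M) above the separated molecules at ωB97M-V/def2-TZVP//B3LYP-D3(BJ)/def2-SVP in the gas phase turned out 0.3 kcal/mol too high, which counts as a hit.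

And across the whole step? The calculation gives a -17.8 kcal/mol reaction energy between the separate, relaxed molecules of the two sides, in free energy (harmonic, 1 M) at ωB97M-V/def2-TZVP//B3LYP-D3(BJ)/def2-SVP in the gas phase.

Next, the geometry of the saddle point. Take the bond between the terminal nitrogen and the methylene end. The optimised structure has N4-C5 measuring 2.03 Å at the transition state. The forecast of 2.00 Å for N4-C5 turned out 0.03 Å too short, which counts as a hit. Now the other new bond: the same structure shows N2-C1 measuring 2.35 Å. The forecast of 2.50 Å for N2-C1 turned out 0.15 Å too long, which counts as a hit. For scale, the path ends with N4-C5 measuring 1.47 Å at the product end of the path and N2-C1 measuring 1.47 Å.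

How far have the bonds come? You need bond orders for that, and the bond orders are of Wiberg's kind, in the IAO basis and the charges are IAO charges, at B3LYP-D3(BJ)/def2-SVP. The two new bonds stand at a bond order of 0.43 for N4-C5 at the transition state and a bond order of 0.20 for N2-C1. Around them, the ring-to-be shows a bond order of 1.31 for N2-N7, a bond order of 2.10 for N7-N4 and a bond order of 1.45 for C1-C5. Put as progress, N4-C5 has covered 43% of the way to its product bond order, and N2-C1 has covered 21% of the way to its product bond order. The two forming bonds have made 32% of their change in bond order on average. The calculation also has a synchronicity of 0.65 at the transition state. Along the path the bonds change in one stage.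

Where on the path, then, does the saddle point lie? The blind forecast that the transition state would be early holds: the transition state is early.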